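`CC(C)=CCC/C(C)=C/C[C@@]1(C)C(=O)S[C@@H](C)[C:2]1=[O:5].[RuH2:6]<-1<-2(<-[C-]#[O+])<-[NH:1](CC[P]1(C)C)CC[P]2(C)C`

I begin with the organic partner: a five-membered ring of sulfur and four carbons, with the ketone C2-O5 and a thioester in it. C2 sits between a quaternary carbon, which carries a methyl group and an unsaturated chain, and the carbon that holds sulfur. Nothing ties this ring to the metal in the drawing. Here is the step. `CC(C)=CCC/C(C)=C/C[C@@]1(C)C(=O)S[C@@H](C)[C:2]1=[O:5].[RuH2:6]<-1<-2(<-[C-]#[O+])<-[NH:1](CC[P]1(C)C)CC[P]2(C)C>>CC(C)=CCC/C(C)=C/C[C@@]1(C)C(=O)S[C@@H](C)[C@H:2]1[O-:5].[RuH+:6]<-1<-2(<-[NH:1](CC[P]1(C)C)CC[P]2(C)C)<-[C-]#[O+]`. At the start the two molecules make up one complex. The step is the shift of a hydride from a pincer complex of ruthenium to a carbonyl group, as far as the ion pair. In the starting complex Ru6 carries carbon monoxide and an amine pincer with two dimethylphosphino arms. The neural network potential OrbMol v2 yielded the energies and geometries. An arrow in the drawing is a bond whose two electrons come from the ligand. Now I look at the metal. Ru6 carries two hydrides, H6 among them, and N1 carries H1. As the drawing has it, C2-H6 forms, and Ru6-H6 breaks.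

The forecaster saw the drawing, the kind of step, the method and a note on the starting form, but no number. The forecaster reasoned that the two hydrides sat opposite each other and pushed hard against one another, which left the Ru6-H6 bond weak and H6 ready to leave. It judged that the phosphine arms and the amine kept the metal a good donor, even with some density drawn off by carbon monoxide. It reasoned that the thioester and the sulfur made C2 electrophilic and helped stabilise the growing alkoxide, while the quaternary centre and its side chain hindered approach only a little. It expected H1 to hold a hydrogen bond to O5 throughout, steadying the charge, although it judged that the starting form probably enjoyed that contact too, which raised the barrier slightly. It weighed the cost of separating charge against the tight contact of the pair and the open site on the cation, and it expected a modest barrier and a mildly uphill end. It reasoned that an uphill step put the top of the barrier somewhat late, with the carbon to hydrogen distance well shortened and the metal to hydrogen bond moderately stretched.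

I read the geometry first. H6 comes before anything else. At the top of the barrier C2-H6 comes to 1.63 Å. The forecast of 1.55 Å for C2-H6 at the saddle ended up 0.08 Å too short. Ru6-H6 is 1.78 Å at the top of the barrier. For Ru6-H6 at the transition state the guess stood at 1.85 Å, 0.07 Å too long. Then I turn to the other hydrogen. O5···H1 reads 2.22 Å at the top of the barrier. At the top of the barrier N1-H1 is 1.02 Å. At the top of the barrier O5-C2 comes to 1.24 Å. The angle Ru6-H6-C2 measures 141° at the top of the barrier. Ru6-N1 measures 2.19 Å at the top of the barrier. No bond lengths are given for the start and the end, as too few were checked. The step ends at an ion pair, in which O5 is held by H1 on N1. At the end H6 still bridges to Ru6, a contact that is not drawn.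

Now the energies. OrbMol v2 aims to copy ωB97M-V/def2-TZVPD; a small network taught at that level on similar steps corrected the electronic energies. Electronic energies include no zero-point energy, while a hydrogen moves in this step. Gas-phase electronic energy is meant, measured from the first minimum. The step asks for a climb of 12.2 kcal/mol to the saddle point. One arrangement and conformer of the partners was followed, and a lower one may exist. For the barrier the guess was 9.0 kcal/mol, 3.2 kcal/mol too low. The step ends 8.3 kcal/mol above its start. The guess for end minus start, 4.0 kcal/mol, turned out 4.3 kcal/mol too low. I am left with 3.9 kcal/mol for the reverse step. The remaining steps of the cycle were not calculated.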